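Note to self, on the step `C/[N:2]=[CH:6]/[N-:4][N+:5]#[C:8]c1cccnc1>>C[n:2]1[cH:6][n:4][n:5][c:8]1-c1cccnc1`: the one bond to make is C8-N2, and the drawing shows none to break. The chain runs from N2 through C6, N4 and N5 to C8, so joining its two ends closes a ring. Three more bonds look different on the two sides of the arrow. C8-N5 is drawn triple on the left and is a ring bond on the right. C6-N2 is drawn double on the left and is a ring bond on the right. N4-C6 is drawn single on the left and is a ring bond on the right. The left side carries formal charges, negative on N4 and positive on N5, and the right side carries none. The methyl group stays on N2, and the pyridine ring stays on C8.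

The step drawn here, read from left to right, is a ring closure of an N-imidoyl nitrile imine to a 4H-1,2,4-triazole.

One saddle point, then, and several questions. How high does it stand? How far does that number move with the kind of energy, with the level on the same geometries, and with the solvent? And where does the path end?

Before any energy, the convention for these notes: barriers are counted from the reactant at its lowest located minimum; unless something else is named they are given in electronic energy, in the gas phase, at ωB97M-V/def2-TZVP//B3LYP-D3(BJ)/def2-SVP. On that footing the calculation finds a barrier in electronic energy above the reactant at its lowest located minimum at ωB97M-V/def2-TZVP//B3LYP-D3(BJ)/def2-SVP in the gas phase that comes to 4.8 kcal/mol.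

Now the kinds of energy, one at a time. With the zero-point term included, the step shows a barrier in electronic energy with zero-point energy above the reactant at its lowest located minimum at ωB97M-V/def2-TZVP//B3LYP-D3(BJ)/def2-SVP in the gas phase that comes to 4.3 kcal/mol. The next kind along brings a barrier in enthalpy above the reactant at its lowest located minimum at ωB97M-V/def2-TZVP//B3LYP-D3(BJ)/def2-SVP in the gas phase that comes to 3.8 kcal/mol.

The free energy of activation is the free-energy gap between saddle point and reactant, the quantity that goes into a rate through transition-state theory.

The harmonic treatment comes out as a barrier in free energy (harmonic, 1 atm) above the reactant at its lowest located minimum at ωB97M-V/def2-TZVP//B3LYP-D3(BJ)/def2-SVP in the gas phase that comes to 5.4 kcal/mol. Treating the low modes after Grimme yields a barrier in free energy (low modes after Grimme, 1 atm) above the reactant at its lowest located minimum at ωB97M-V/def2-TZVP//B3LYP-D3(BJ)/def2-SVP in the gas phase that comes to 5.0 kcal/mol. The standard state is the last switch, and the two treatments then read as a barrier in free energy (harmonic, 1 M) above the reactant at its lowest located minimum at ωB97M-V/def2-TZVP//B3LYP-D3(BJ)/def2-SVP in the gas phase that comes to 5.4 kcal/mol and a barrier in free energy (low modes after Grimme, 1 M) above the reactant at its lowest located minimum at ωB97M-V/def2-TZVP//B3LYP-D3(BJ)/def2-SVP in the gas phase that comes to 5.0 kcal/mol.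

Next, the geometries stay put and the level changes. With the saddle point and the minima on both sides kept as optimised at B3LYP-D3(BJ)/def2-SVP, the barrier in electronic energy above the reactant at its lowest located minimum in the gas phase comes to 5.8 kcal/mol at B3LYP-D3(BJ)/def2-SVP, 4.6 kcal/mol at B3LYP-D3(BJ)/6-31G(d), 6.2 kcal/mol at M06-2X/6-31G(d), 5.4 kcal/mol at ωB97X-D/6-311+G(d,p) and 4.8 kcal/mol at ωB97M-V/def2-TZVP.

Taking the levels one by one against the geometry's own, set against B3LYP-D3(BJ)/def2-SVP, B3LYP-D3(BJ)/6-31G(d)//B3LYP-D3(BJ)/def2-SVP lowers the barrier, counted from the reactant at its lowest located minimum, by 1.2 kcal/mol, both in electronic energy in the gas phase. Next in the row, set against B3LYP-D3(BJ)/def2-SVP, M06-2X/6-31G(d)//B3LYP-D3(BJ)/def2-SVP moves the barrier, counted from the reactant at its lowest located minimum, by 0.4 kcal/mol, which counts as about the same, both in electronic energy in the gas phase. For the remaining comparison, set against B3LYP-D3(BJ)/def2-SVP, ωB97X-D/6-311+G(d,p)//B3LYP-D3(BJ)/def2-SVP moves the barrier, counted from the reactant at its lowest located minimum, by 0.4 kcal/mol, which counts as about the same, both in electronic energy in the gas phase.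

Solvent comes last, with two continuum models for each of two solvents. For the first solvent, going from the gas phase to a conductor-like polarizable continuum model of acetonitrile at B3LYP-D3(BJ)/def2-SVP, in electronic energy, moves the barrier, counted from the reactant at its lowest located minimum, by 0.2 kcal/mol, which counts as about the same, and going from the gas phase to the SMD (solvation model based on density) continuum model of acetonitrile at B3LYP-D3(BJ)/def2-SVP, in electronic energy, moves the barrier, counted from the reactant at its lowest located minimum, by 0.4 kcal/mol, which counts as about the same. For the second, going from the gas phase to a conductor-like polarizable continuum model of toluene at B3LYP-D3(BJ)/def2-SVP, in electronic energy, moves the barrier, counted from the reactant at its lowest located minimum, by 0.2 kcal/mol, which counts as about the same, and going from the gas phase to the SMD (solvation model based on density) continuum model of toluene at B3LYP-D3(BJ)/def2-SVP, in electronic energy, moves the barrier, counted from the reactant at its lowest located minimum, by 0.3 kcal/mol, which counts as about the same.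

Then the end of the path, the ring drawn on the right. The step shows a reaction energy of -51.8 kcal/mol in electronic energy between the minima at the two ends of the path at B3LYP-D3(BJ)/def2-SVP in the gas phase. It also shows a reaction energy of -60.7 kcal/mol in electronic energy between the minima at the two ends of the path at ωB97M-V/def2-TZVP//B3LYP-D3(BJ)/def2-SVP in the gas phase.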